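Note to self, start from the drawing: `c1coc(S[C:3]([O:7][CH2:2][CH:1]=[CH2:8])=[S:9])n1>>c1coc(S[C:3](=[O:7])[S:9][CH2:8][CH:1]=[CH2:2])n1`.

The reacting atoms sit in a short chain, and the neighbours are easy to read off. C3 is the central carbon of the reactant. It has a double bond to S9, a single bond to O7, and a single bond to an unlabelled sulfur. That sulfur sits on an oxazole ring, a five-membered ring, at the ring carbon between the ring oxygen and the ring nitrogen. O7 carries the allyl group: C2 is the methylene carbon on oxygen, C1 is the middle alkene carbon with one hydrogen, and C8 is the terminal methylene end.

Now the change. S9 attacks the terminal end of the allyl group, so S9-C8 forms, and O7-C2 breaks in the same step. C3-O7 rises to a double bond and S9-C3 drops to a single bond, which leaves a carbonyl at C3 with two sulfurs on it. C2-C1 rises to a double bond and C1-C8 drops to a single bond, which puts the allyl group on S9 through C8 and makes C2 the new terminal methylene end.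

Of this reaction's class 33 reactions are computed by us and summarised on a card (the numbers of one class's reactions, counted together); each is, as drawn, a [3,3] rearrangement of an O-allylic thiono compound to the S-allylic thiolo compound, drawn as one step; these reactions all start from an O-allyl xanthate whose allyl part bears no group; the card takes, of each reaction, the path that passes through a boat-shaped saddle point. Energies are electronic energies at ωB97M-V/def2-TZVP//B3LYP-D3(BJ)/def2-SVP in the gas phase; a barrier counts from the minimum at the reactant end of the path. The barriers on the card centre on a median of 30.0 kcal/mol and, for eight of ten, stay between 27.8 kcal/mol and 31.2 kcal/mol. The card's test on itself: each member is left out in turn and given the median of the others; the mean absolute error is 1.2 kcal/mol, and 85% of the estimates lie within two kcal/mol. The other members' median gives this reaction 30.0 kcal/mol. 27.6 kcal/mol is the barrier from this reaction's own calculation. This barrier lies under the lower end of the span in which eight of ten of the card's barriers lie. The estimate missed by 2.4 kcal/mol, too high; that is larger than the card's mean error of 1.2 kcal/mol. At the saddle point, for S9-C8 the card's middle eight tenths run from 2.58 Å to 2.69 Å, the card's estimate is 2.60 Å, the calculated length 2.74 Å; for O7-C2 the card's middle eight tenths run from 1.90 Å to 1.93 Å, the card's estimate is 1.90 Å, the calculated length 1.95 Å.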